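The ring in which the bonds change has five atoms, and the reaction as drawn carries their labels: `C/[CH:9]=[N+:4](/C)[O-:7].CC(C)[C:3]#[C:6]C>>CC(C)[C:3]1=[C:6](C)[O:7][N:4](C)[C@H:9]1C`. C9, N4 and O7 belong to the one molecule, and C3 and C6 to the other. C9 bears a methyl group and a hydrogen, N4 bears a methyl group, C3 bears the isopropyl group and C6 bears a methyl group. Around this ring, two bonds form: C9-C3 and O7-C6. C9-N4 drops to a single bond, C3-C6 drops from a triple to a double bond, and the formal charges on N4 and O7 are gone in the product.

As drawn, from left to right, this step is a 1,3-dipolar cycloaddition of a nitrone to an alkyne.

How high is the barrier of this step, and what does that one word stand for? Which number belongs to the bare saddle point? To settle this, a convention is needed: unless the sentence names something else, read every energy as electronic energy at ωB97M-V/def2-TZVP on geometries from B3LYP-D3(BJ)/def2-SVP in the gas phase and every barrier as measured from the separated molecules. On that footing, the calculation gives a 15.9 kcal/mol barrier at ωB97M-V/def2-TZVP//B3LYP-D3(BJ)/def2-SVP in the gas phase, in electronic energy, above the separated molecules.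

What happens once the vibrations enter? With zero-point energy, the same saddle point carries a 17.3 kcal/mol barrier at ωB97M-V/def2-TZVP//B3LYP-D3(BJ)/def2-SVP in the gas phase, in electronic energy with zero-point energy, above the separated molecules. At B3LYP-D3(BJ)/def2-SVP in the gas phase, electronic energy with zero-point energy in place of electronic energy raises the barrier, counted from the separated molecules, by 1.4 kcal/mol.

And in enthalpy? Here the step shows a 16.5 kcal/mol barrier at ωB97M-V/def2-TZVP//B3LYP-D3(BJ)/def2-SVP in the gas phase, in enthalpy, above the separated molecules. At B3LYP-D3(BJ)/def2-SVP in the gas phase, enthalpy in place of electronic energy moves the barrier, counted from the separated molecules, by 0.6 kcal/mol: the two values count as about the same.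

What does free energy make of it? The step now stands at a 31.2 kcal/mol barrier at ωB97M-V/def2-TZVP//B3LYP-D3(BJ)/def2-SVP in the gas phase, in free energy (harmonic, 1 atm), above the separated molecules. At B3LYP-D3(BJ)/def2-SVP in the gas phase, free energy (harmonic, 1 atm) in place of electronic energy raises the barrier, counted from the separated molecules, by 15.3 kcal/mol.

Do the low modes matter here? Treated after Grimme, they leave the step with a 31.2 kcal/mol barrier at ωB97M-V/def2-TZVP//B3LYP-D3(BJ)/def2-SVP in the gas phase, in free energy (low modes after Grimme, 1 atm), above the separated molecules.

One choice remains within free energy. The standard state of a free energy for dissolved species is the fixed concentration to which each of them is referred. With that reference, the harmonic treatment yields a 29.4 kcal/mol barrier at ωB97M-V/def2-TZVP//B3LYP-D3(BJ)/def2-SVP in the gas phase, in free energy (harmonic, 1 M), above the separated molecules. The treatment after Grimme yields a 29.4 kcal/mol barrier at ωB97M-V/def2-TZVP//B3LYP-D3(BJ)/def2-SVP in the gas phase, in free energy (low modes after Grimme, 1 M), above the separated molecules. At B3LYP-D3(BJ)/def2-SVP in the gas phase, free energy (harmonic, 1 M) in place of electronic energy raises the barrier, counted from the separated molecules, by 13.5 kcal/mol.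

Does the level of theory move the number as well? Here the structures stay as they are and only the energies are taken anew. With the saddle point and the minima on both sides kept as optimised at B3LYP-D3(BJ)/def2-SVP, the barrier in electronic energy above the separated molecules in the gas phase comes to 10.8 kcal/mol at B3LYP-D3(BJ)/def2-SVP, 19.4 kcal/mol at B3LYP/6-31G(d), 14.4 kcal/mol at PBE0-D3(BJ)/def2-TZVP and 15.9 kcal/mol at ωB97M-V/def2-TZVP. Each of the other levels can also be set against the one that supplied the geometries. With B3LYP-D3(BJ)/def2-SVP as the reference, B3LYP/6-31G(d)//B3LYP-D3(BJ)/def2-SVP gives a barrier, counted from the separated molecules, that is 8.6 kcal/mol higher, in electronic energy in the gas phase. Likewise, with B3LYP-D3(BJ)/def2-SVP as the reference, PBE0-D3(BJ)/def2-TZVP//B3LYP-D3(BJ)/def2-SVP gives a barrier, counted from the separated molecules, that is 3.6 kcal/mol higher, in electronic energy in the gas phase.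

Where does the step lead once the ring has closed? The step has a -40.0 kcal/mol reaction energy at ωB97M-V/def2-TZVP//B3LYP-D3(BJ)/def2-SVP in the gas phase, in electronic energy, between the minima at the two ends of the path. The path shows a -36.7 kcal/mol reaction energy at B3LYP-D3(BJ)/def2-SVP in the gas phase, in electronic energy, between the minima at the two ends of the path.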